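A: Begin with `N/[C:8](C[C:5](O)=[O:1])=[CH:4]\O`. C8 bears an amino group and is doubly bonded to C4. C4 carries a hydroxyl group and one hydrogen. A methylene carbon links C8 to C5, the carbon of the carboxylic acid group, and O1 is its doubly bonded oxygen.

B: And the product?

A: The product is `N[C@:8]12C[C@@:5]1(O)[O:1][C@@H:4]2O`. Two new bonds appear: C5-C8 forms and C4-O1 forms. C8-C4 drops to a single bond, and C5-O1 drops to a single bond. The four reacting atoms make a ring of four, and C8, the methylene carbon and C5 close a ring of three that shares the C5-C8 edge with it.

B: What would one expect from the drawing alone?

A: The forecaster reasoned that two small fused rings would make the product costly. It reasoned that the transition state should therefore come late and look like the product. The forecaster thought the hydroxyl group on C4 would make C8 the attacking end of the double bond, with the amino group mistakenly expected to help: as a π donor on C8, it pushes electron density onto C4 instead. C5 should then be the carbon that is attacked, so the carbon-carbon bond was expected to change before the carbon-oxygen bond. The forecaster pictured positive charge at C4 and negative charge at O1, and it reasoned that these ends would then collapse onto each other. It expected a single transition state but a path that would run in two stages. The barrier should suffer, the forecaster argued, from closing a bond inside a three-membered ring, from the two substituents pushing against each other across the alkene, and from the product's cost being paid by the top.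

B: Then conventions, before we walk the path.

A: Throughout, energies are given in electronic energy at B3LYP-D3(BJ)/def2-SVP in the gas phase, unless something else is named, and a barrier is counted from the minimum at the reactant end of the path. Also, by bond order is meant the Wiberg bond order in the IAO basis.

B: Where do the two new bonds stand at the top of the path?

A: Look at both closing contacts of the four-membered ring there: 55% into the stretch of the path in which the bonds change, the electronic energy at B3LYP-D3(BJ)/def2-SVP in the gas phase stands at 69.3 kcal/mol above the minimum at the reactant end of the path; C5-C8 is 1.66 Å long (bond order 0.61), C4-O1 is 1.99 Å long (0.35).

B: So what is the height of the climb?

A: The calculation gives a barrier of 69.3 kcal/mol in electronic energy above the minimum at the reactant end of the path at B3LYP-D3(BJ)/def2-SVP in the gas phase. On the same geometry it gives a barrier of 68.2 kcal/mol in electronic energy above the minimum at the reactant end of the path at ωB97M-V/def2-TZVP//B3LYP-D3(BJ)/def2-SVP in the gas phase.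

B: And the guess on the height?

A: On that, the blind forecast of 48.0 kcal/mol for the barrier in electronic energy above the minimum at the reactant end of the path at B3LYP-D3(BJ)/def2-SVP in the gas phase came out 21.3 kcal/mol too low.

B: What of the position of the top?

A: On the position: the blind forecast that the transition state would be late does not hold: judged by how far the bond changes have come, the transition state is central.

B: Is there a sequence for the two new bonds?

A: On the sequence: the forecast that C5-C8 would change before C4-O1 along the path has the numbers leaning for it: they put C5-C8 ahead, though not by enough on every measure for a firm call.

B: And the shape of the path?

A: On the shape: the forecast that the path would run in two stages does not hold: the path runs in one stage.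

B: Then show me the product end. I want to see the oxygen contact and the shared edge once the ring atoms have settled.

A: Close to the end of the stretch the calculation places this point: 97% into the stretch of the path in which the bonds change, the electronic energy at B3LYP-D3(BJ)/def2-SVP in the gas phase stands at 56.1 kcal/mol above the minimum at the reactant end of the path; C5-C8 is 1.50 Å long (bond order 0.86), C4-O1 is 1.61 Å long (0.77).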